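`O=C1NC[CH2:6][CH2:8][NH:2]1`

Read the groups off the drawing with me: C8 and C6 are neighbouring methylene carbons of a ring, C8 also carries N2, and N2 carries one hydrogen and the carbonyl carbon of a urea group, in this reaction: `O=C1NC[CH2:6][CH2:8][NH:2]1>>O=C(NC[CH3:6])[NH+:2]=[CH-:8]`. The class of this step gathers steps that start from one molecule, drawn from two public data sets and recomputed alike, in each of which, as here, a carbon-hydrogen bond forms, a carbon-carbon bond breaks, a carbon-hydrogen bond breaks and a carbon-nitrogen single bond becomes a double bond. For the class it counts which bonds change and which of them share an atom, nothing else in the molecule; no member has more than 10 non-hydrogen atoms.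

What is the reactant? It is `O=C1NC[CH2:6][CH2:8][NH:2]1`, a six-membered cyclic urea, whose ring runs through the carbonyl carbon, N2, C8, C6, a third methylene carbon and a second nitrogen, and each of the two nitrogens bears one hydrogen. Which bonds change? C8-C6 breaks, and the ring opens there. C8-H8 breaks as well, and C6-H8 forms, with H8 passing from C8 to C6. N2-C8 rises to a double bond. Where do these changes meet? C8 takes part in three of the four, C6 and H8 in two each. What does that leave you with? You get `[CH-:8]=[NH+:2]C(=O)NC[CH3:6]`, an open chain: C6 is now the methyl carbon of an ethyl group on the second nitrogen, N2 bears a positive formal charge, and C8, down to one hydrogen, bears a negative formal charge.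

Barriers from the minimum at the reactant end of the path, in electronic energy, in the gas phase, on geometries optimised at B3LYP-D3(BJ)/def2-SVP. From B3LYP/def2-SVP to B3LYP-D3(BJ)/def2-SVP this step's barrier goes from 86.5 kcal/mol to 86.0 kcal/mol: by -0.5 kcal/mol. In its class, 94 steps computed alike, the same change comes to 0.0 kcal/mol in the median and to between -0.5 kcal/mol and +0.4 kcal/mol in eight of ten: this step lies at the lower edge of that span. In the median the class hardly moves, by 0.0 kcal/mol: what matters is the allowance; for a next step of this class computed alike, add the class's median to its barrier at B3LYP/def2-SVP and allow 0.5 kcal/mol either way for the barrier at B3LYP-D3(BJ)/def2-SVP: in the class itself that held for eight of ten or more of the steps. Taken as it is, this step's barrier at B3LYP/def2-SVP misses the one at B3LYP-D3(BJ)/def2-SVP by 0.5 kcal/mol; the sum with the median, 86.5 kcal/mol, is 0.5 kcal/mol off, within the allowance. This step is itself among the 94 steps counted.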